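`C[C:3]1=[C:11](C(F)(F)F)[C@H:10]2[C:6](=O)[O:8][C@@H:7]1[C:1](C(F)(F)F)=[CH:4]2>>O=[C:6]=[O:8].C[c:3]1[cH:7][c:1](C(F)(F)F)[cH:4][cH:10][c:11]1C(F)(F)F`

`CO[C:11]1=[C:3](C)[C@H:7]2[C:1](C(F)(F)F)=[CH:4][C@@H:10]1[C:6](=O)[O:8]2>>O=[C:6]=[O:8].CO[c:11]1[cH:10][cH:4][c:1](C(F)(F)F)[cH:7][c:3]1C`

The two reactions drawn here belong to one class: read from left to right, each is a retro-Diels-Alder loss of carbon dioxide from the bicyclic adduct of a 2-pyrone and an alkyne.

One group tells the two structures apart: C11 carries a trifluoromethyl group in the trifluoromethyl member and a methoxy group in the methoxy member. The rest of the drawing is shared. Each starting molecule is a bridged bicycle with C7 and C10 as its bridgeheads. Three bridges of two atoms join them: C3 and C11, linked by a double bond; C1 and C4, also linked by a double bond; and the lactone bridge, where C6 carries the carbonyl oxygen and is tied to the ring oxygen O8. In both members C3 bears a methyl group and C1 bears a trifluoromethyl group.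

Two bonds break, C10-C6 and C7-O8, and these are the bonds that hold the lactone bridge to the bridgeheads. No pair of atoms that starts apart ends up bonded. O8-C6 rises to a double bond, and C6 with its two oxygens leaves as carbon dioxide. The six carbons left behind, C1, C3, C4, C7, C10 and C11, make up a benzene ring, the other product. That ring keeps the methyl group on C3, the trifluoromethyl group on C1 and the varied group on C11.

No bond to C11 breaks. C11 is bonded directly to C10, an atom of the breaking bond C10-C6, which places the varied group next to a reacting atom. C3 stands between C11 and C7, the carbon of the breaking bond C7-O8.

No structure is optimised anew in the solvent model: the geometries are the gas-phase ones; electronic energy and the level B3LYP-D3(BJ)/def2-SVP apply to every barrier here; two barriers that lie 1.0 kcal/mol or less apart count as too close to call; the two barriers have the same kind of zero: the reactant at its lowest located minimum.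

In the gas phase the calculation gives 18.1 kcal/mol for the trifluoromethyl member and 11.7 kcal/mol for the methoxy member; the gap is 6.4 kcal/mol, and the lower barrier is the methoxy member's.

The trifluoromethyl member comes to a barrier of 18.0 kcal/mol in a conductor-like polarizable continuum model of toluene, the methoxy member to one of 11.1 kcal/mol: the two lie 6.9 kcal/mol apart, and the methoxy member has the lower barrier.

The barriers move by -0.1 kcal/mol for the trifluoromethyl member and by -0.6 kcal/mol for the methoxy member between the gas phase and the conductor-like model of toluene: the gap (the methoxy member's barrier less the trifluoromethyl member's) goes from -6.4 kcal/mol to -6.9 kcal/mol and so moves by 0.5 kcal/mol.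

With 329 pairs of 247 reactions of this class counted, a gap moves by 0.2 kcal/mol in the median where a barrier moves by 0.5 kcal/mol (sizes alone), and by 0.4 kcal/mol or less in eight pairs of ten; taken over the 129 pairs whose gap is called in the gas phase: the same order in the conductor-like model of toluene in 115, the other order in none, too close to call in 14; this pair is among those counted.

Turning to a further pair of the class, the gap in the conductor-like model of toluene is usually found within 0.4 kcal/mol of the gap in the gas phase; against a gap's 0.2 kcal/mol, a barrier's own median move is 0.5 kcal/mol: twice as much or more; the 0.4 kcal/mol comes from the spread of the gaps' moves and says nothing of the error of the continuum model.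

This pair's gap moves by 0.5 kcal/mol, beyond the allowance of 0.4 kcal/mol; the methoxy member has the lower barrier in the gas phase and in the conductor-like model of toluene alike: the order holds.

How often such an estimate holds was counted on some computed cases of the class; for further cases it may hold less often.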